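You asked: when `CO[C:3](C)=[C:1]=O` meets `[O:8]=[CH:7]C1CCC1` and gives `CO[C@@]1(C)C(=O)O[C@@H]1C1CCC1`, what actually happens along the way?

Let us begin with the bonds that have to be made and broken. Two bonds form, C3-C7 and C1-O8. No bond breaks outright in this step. Two double bonds give up order instead: C3-C1 drops to a single bond, and C7-O8 drops to a single bond. Keep those four bonds in mind while we read the structures.

Here is the ketene with its labels: `CO[C:3](C)=[C:1]=O`. C3 carries a methoxy group and a methyl group and is double-bonded to C1, which is double-bonded to its own oxygen. So C1 stands between two double bonds. Here is the aldehyde: `C1CC([CH:7]=[O:8])C1`. C7 carries one hydrogen and a cyclobutane ring, and it is double-bonded to O8. None of the bonds of the cyclobutane ring stands among those that change. Now the product: `CO[C@@:3]1(C)[C:1](=O)[O:8][C@@H:7]1C1CCC1`. C3 keeps its methoxy and methyl groups and is now bonded to C7, while O8 stands between C7 and C1, so a ring closes. C1 keeps its own oxygen as a carbonyl group. Drawn out, the product holds two four-membered rings, the old one of carbons only and the new one with an oxygen in it.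

Three things are open, then. Where on the path does the transition state lie? How high is the climb? And do the two new bonds change together or one after the other?

Before any numbers, two conventions. Energies are given in electronic energy at B3LYP-D3(BJ)/def2-SVP in the gas phase, unless something else is named, and a barrier is counted from the complex of the two partners. Bond orders are Wiberg bond orders in the IAO basis.

Let us walk the path from the reactant end to the product end, and stop at the top of the climb. The transition state lies at 23% of the stretch of the path in which the bonds change, and judged by how far the bond changes have come, the transition state is early. The climb to that saddle point comes out as a 16.8 kcal/mol barrier in electronic energy above the complex of the two partners at B3LYP-D3(BJ)/def2-SVP in the gas phase. Beside it stands a 20.0 kcal/mol barrier in electronic energy above the complex of the two partners at ωB97M-V/def2-TZVP//B3LYP-D3(BJ)/def2-SVP in the gas phase.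

Now the question of the two new bonds. Along the path the bonds change in one stage. Take each new bond by itself. C1-O8 reaches half of its change at 30% of the stretch of the path in which the bonds change. C3-C7 reaches half of its change at 44% of that stretch.

Next, go on beyond the saddle point and look at the distances across the forming ring, on the carbon side and on the oxygen side. 49% into the stretch of the path in which the bonds change, the electronic energy at B3LYP-D3(BJ)/def2-SVP in the gas phase stands at 5.9 kcal/mol above the complex of the two partners; C3-C7 is 2.19 Å long (bond order 0.51), C1-O8 is 1.44 Å long (0.86). To finish, go to the end of the stretch and read the same pair of new bonds once more, now with the ring of the product in view. 99% into that stretch the energy stands at -24.7 kcal/mol; C3-C7 is 1.62 Å long (bond order 0.88), C1-O8 is 1.38 Å long (1.01).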